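Which bonds have to be made and broken in `COC(OC)[CH2:6][C:8](C)(C)[Se@@:3](C)=[O:1]>>COC(OC)[CH:6]=[C:8](C)C.C[Se:3][OH:1]`, and between which atoms?

The step drawn here, read from left to right, is a selenoxide syn elimination.

H6-O1 is the new bond on the product side, and H6-C6 and C8-Se3 are gone. H6 passes from C6 to O1, and Se3 leaves C8. C6-C8 rises to a double bond.

Now take the left side atom by atom. Se3 carries a methyl group, the oxygen O1 and the carbon C8, and it is drawn with a defined stereo configuration. O1 is bonded to Se3 alone, by a double bond as drawn. C8 bears two methyl groups besides Se3 and C6. C6 is a methylene carbon: H6 is one of its two hydrogens, and its remaining neighbour is a dimethyl acetal carbon, which has one hydrogen and two methoxy groups.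

The right side has two molecules. One is the alkene `COC([CH:6]=[C:8](C)C)OC`, in which C8 bears the two methyl groups and C6 bears one hydrogen and the acetal carbon. The other is `C[Se:3][OH:1]`, in which Se3 is bonded to a methyl group and, by a single bond, to O1, and O1 bears the former H6.

Electronic energies in the gas phase are used throughout; reaction energies are differences between the separate, relaxed molecules of the two sides; one set of geometries, optimised at B3LYP-D3(BJ)/def2-SVP, serves both levels.

From B3LYP/def2-SVP to B3LYP-D3(BJ)/def2-SVP this step's reaction energy goes from -6.3 kcal/mol to 4.4 kcal/mol; that is a shift of +10.7 kcal/mol; the reaction energy's sign turns between the two levels.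

Over 99 counted steps of this class, the same change of level shifts the reaction energy by +8.2 kcal/mol in the median, by +6.4 kcal/mol to +11.7 kcal/mol in eight of ten; this step is among those counted and lies inside that span.

On a further step of the class, its reaction energy at B3LYP/def2-SVP plus 8.2 kcal/mol stands for the one at B3LYP-D3(BJ)/def2-SVP, usually to within 3.5 kcal/mol, that span's farthest reach from its median; such a margin covers the move from one level to the other and says nothing of the error left at the second.

On this step: -6.3 kcal/mol plus 8.2 kcal/mol gives 1.9 kcal/mol; the calculation at B3LYP-D3(BJ)/def2-SVP has 4.4 kcal/mol, 2.5 kcal/mol away, inside the margin.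

How often such an estimate holds was counted on some computed cases of the class; for further cases it may hold less often.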